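Notes to self on this step, starting from the drawing: `C=[C:6](C)[CH:8]=O.[H]/N=[C:4](/C)[NH2:1]>>[H]/N=[C:4](/C)[C:6](=C)C.O=[CH:8][NH2:1]`. On the left stands `C=[C:6](C)[CH:8]=O`, methacrolein. C8 is its aldehyde carbon and carries a double-bonded oxygen and one hydrogen. Its third neighbour is C6, which carries a methyl group and a double-bonded methylene end. The other molecule is `[H]/N=[C:4](/C)[NH2:1]`, acetamidine. C4 carries a methyl group and a double-bonded imine nitrogen with its own hydrogen, and its third neighbour is N1, the nitrogen of an amino group with two hydrogens. Both molecules are neutral as drawn, with no formal charge anywhere. By its class are meant the steps of two public data sets, computed anew, that share its pattern of bonds formed, broken and changed in order between the same elements.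

Now the bonds, four in all. C6-C8 breaks, which takes the carbon framework of methacrolein apart between the aldehyde carbon and its neighbour. C4-N1 breaks, which takes the amino group off the amidine carbon. C4-C6 forms, and N1-C8 forms. At the saddle point, C4, C6, C8 and N1 make up a ring of four atoms. Three of these atoms, C4, C6 and C8, each carry a double bond as drawn, and each of those double bonds is there on the product side too. N1 carries single bonds alone. No bond to hydrogen is among the changes.

New on the product side: C4 now bears the carbon C6, with its methyl group and methylene end, giving the isopropenyl imine `[H]/N=C(/C)C(=C)C`. C8 now bears the amino group, giving formamide, `NC=O`.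

Counted from the separated molecules: electronic energies, gas phase, geometries from B3LYP-D3(BJ)/def2-SVP throughout. From M06-2X/def2-TZVP to ωB97M-V/def2-TZVP this step's barrier goes from 79.7 kcal/mol to 80.7 kcal/mol: by +1.0 kcal/mol. The 34 steps of its class computed alike show +1.3 kcal/mol in the median for that change, eight of ten between +0.6 kcal/mol and +1.8 kcal/mol: this step lies inside that span. The barrier at M06-2X/def2-TZVP with the class's median added came within 0.7 kcal/mol of the barrier at ωB97M-V/def2-TZVP in eight of ten or more of these steps: allow for as much on a next step of the class. For this step too the sum came within the allowance: 81.0 kcal/mol, 0.3 kcal/mol from its barrier at ωB97M-V/def2-TZVP; without the median added the miss is 1.0 kcal/mol; this step is one of the 34 steps counted.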